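`CO[C:6]([C:8](C)=[CH2:3])=[CH2:9].FC(F)C[CH:5]=[O:4]`

What does exchanging the methoxy group on C6 in `CO[C:6]([C:8](C)=[CH2:3])=[CH2:9].FC(F)C[CH:5]=[O:4]>>CO[C:6]1=[C:8](C)[CH2:3][O:4][C@H:5](CC(F)F)[CH2:9]1` for the fluoro group of `C=C(C)C(=C)F` do to the barrier and to the transition state?

Two bonds must form, C9-C5 and C3-O4. C5-O4, C9-C6 and C8-C3 each drop to a single bond, and C6-C8 rises to a double bond. The atoms C3, C8, C6, C9, C5 and O4 end up in one ring of six atoms, and C5 carries the same side chain in both members.

The change sits on C6. This atom forms no new bond and stands next to C9, one end of the new C9-C5 bond. The methyl group on C8 and the whole aldehyde stay as they are in both members. How high is the barrier in each member? How long is each new bond at the transition state, and what charge sits on the reacting atoms? Where does the step end?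

Start with the barrier. Unless something else is named, an energy here is an electronic energy at ωB97M-V/def2-TZVP on geometries from B3LYP-D3(BJ)/def2-SVP in the gas phase and a barrier is counted from the separated molecules. For this pair, going from the methoxy member to the fluoro member raises the barrier in electronic energy above the separated molecules at ωB97M-V/def2-TZVP//B3LYP-D3(BJ)/def2-SVP in the gas phase by 3.0 kcal/mol, from 20.6 kcal/mol to 23.6 kcal/mol.

Now the transition states, both endo, with the reacting atoms in a ring of six atoms. The bond orders are of Wiberg's kind, in the IAO basis and the charges are IAO charges, at B3LYP-D3(BJ)/def2-SVP. C9-C5 joins the carbon beside C6 to the aldehyde carbon. How long is this bond in each member? C9-C5 at the transition state of the methoxy member, 1.90 Å, is shorter than that bond at the transition state of the fluoro member, 2.02 Å. C3-O4 joins the methylene end on C8 to the aldehyde oxygen, and C3 stands two bonds from C6. C3-O4 at the transition state of the fluoro member, 2.05 Å, is shorter than that bond at the transition state of the methoxy member, 2.23 Å. Within the methoxy member, how do the two new bonds compare? At the transition state of the methoxy member, C9-C5 is further along than C3-O4. For the place of the saddle point on the path, the transition state is central in both members.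

Charges come next. For the carbon pair that makes C9-C5, the two members are about the same in the charge on C9 and the charge on C5, all at the transition state. The remaining two reacting atoms are C3 and O4. The charge on C3 at the transition state of the fluoro member, -0.13 e, is more positive than that at the transition state of the methoxy member, -0.16 e, and the charge on O4 at the transition state of the methoxy member, -0.51 e, is more negative than that at the transition state of the fluoro member, -0.46 e.

The product is a ring with its new double bond at C6-C8 in both members. At the end of the step, the reaction energy in electronic energy between the separate, relaxed molecules of the two sides at ωB97M-V/def2-TZVP//B3LYP-D3(BJ)/def2-SVP in the gas phase for the methoxy member, -27.6 kcal/mol, is higher than that for the fluoro member, -30.7 kcal/mol. For the barrier at the geometry's own level, the barrier in electronic energy above the separated molecules at B3LYP-D3(BJ)/def2-SVP in the gas phase for the fluoro member, 17.2 kcal/mol, is higher than that for the methoxy member, 14.9 kcal/mol.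

Does the C3-O4 distance at the transition state go along with the barrier in this pair?

In this pair the lower barrier in electronic energy above the separated molecules at ωB97M-V/def2-TZVP//B3LYP-D3(BJ)/def2-SVP in the gas phase goes with the longer C3-O4 distance at the transition state.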